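The bonds to be made in `C/[N:4]=[N+:8](\C)[N-:2]C(=O)C(F)(F)F.CO/[CH:1]=[CH:3]/C>>CO[C@H:1]1[N:2](C(=O)C(F)(F)F)[N:8](C)[N:4](C)[C@@H:3]1C` are N4-C3 and N2-C1, and no bond breaks outright. The step drawn here, read from left to right, is a 1,3-dipolar cycloaddition of an azimine to an alkene. The azimine is an open chain of three nitrogen atoms, N4, N8 and N2. N4 carries a methyl group and is doubly bonded to N8. N8, the central atom, carries a methyl group of its own and the formal positive charge, and it is singly bonded to N2. N2, at the other end of the chain, carries the formal negative charge and a trifluoroacetyl group, attached through its carbonyl carbon. The alkene has two carbon atoms joined by the double bond C3-C1, each with one hydrogen. C1 carries a methoxy group, attached through oxygen, and C3 carries a methyl group; as drawn, these two groups stand trans across the double bond. The two ends of the nitrogen chain are the atoms that meet the alkene: N4 bonds to C3, the carbon with the methyl group, and N2 bonds to C1, the carbon with the methoxy group. N4-N8 drops to a single bond, and C3-C1 drops to a single bond. N8-N2 is drawn as a single bond in both the azimine and the product. The product is a saturated five-membered ring of C1, N2, N8, N4 and C3, with three nitrogen atoms in a row and no formal charges. In it C1 bears methoxy and hydrogen, C3 bears methyl and hydrogen, N2 bears the trifluoroacetyl group, and N4 and N8 each bear a methyl group; C1 and C3 are stereocentres. On geometries from B3LYP-D3(BJ)/def2-SVP throughout: electronic energies in the gas phase, with barriers from the separated molecules. This step's numbers are for its endo transition state. Endo and exo go by the alkene's methyl group here, and not by its ether group. 6.2 kcal/mol at B3LYP-D3(BJ)/def2-SVP, 15.0 kcal/mol at ωB97M-V/def2-TZVP: this step's barrier moves by +8.8 kcal/mol between the two. That move has a median of +7.6 kcal/mol in its class (154 steps computed alike) and runs from +5.4 kcal/mol to +9.5 kcal/mol in eight of ten: this step lies inside that span. For a next step of this class computed alike: add the class's median to the barrier at B3LYP-D3(BJ)/def2-SVP and allow for 2.2 kcal/mol: so near the sum came to the barrier at ωB97M-V/def2-TZVP in eight of ten or more of these steps. This step's own sum, 13.8 kcal/mol, misses its barrier at ωB97M-V/def2-TZVP by 1.2 kcal/mol: within the allowance.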